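Take the trifluoromethyl member, `CC[C:5]#[N+:6][O-:7].FC(F)(F)[C:1]#[N:8]>>CC[c:5]1[n:6][o:7][c:1](C(F)(F)F)[n:8]1`, and the propyl member, `CC[C:5]#[N+:6][O-:7].CCC[C:1]#[N:8]>>CCC[c:1]1[o:7][n:6][c:5](CC)[n:8]1`. Both start from `CC[C:5]#[N+:6][O-:7]`, a chain of three reacting atoms, C5, N6 and O7, with an ethyl group on C5, a formal plus charge on N6 and a formal minus charge on O7. Its partner in each case is a nitrile, here `[N:8]#[C:1]C(F)(F)F` and `CCC[C:1]#[N:8]`: C1 is triple-bonded to N8 and bears the group that varies. Two bonds form, C5-N8 and O7-C1, and the reacting atoms C5, N6, O7, C1 and N8 form a ring of five atoms at the transition state. In the product, `CC[c:5]1[n:6][o:7][c:1](C(F)(F)F)[n:8]1`, the ethyl group stays on C5 and the group that varies stays on C1, with N8 bridging these two carbons.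

The other two members, `CC[C:5]#[N+:6][O-:7].Fc1cc(F)cc([C:1]#[N:8])c1>>CC[c:5]1[n:6][o:7][c:1](-c2cc(F)cc(F)c2)[n:8]1` for 3,5-difluorophenyl and `CC[C:5]#[N+:6][O-:7].COC[C:1]#[N:8]>>CC[c:5]1[n:6][o:7][c:1](COC)[n:8]1` for methoxymethyl, share all of this. The group that varies is bonded directly to C1, one end of the forming O7-C1 bond; C5, the carbon of the other new bond, carries the same ethyl group throughout. As drawn, every member places a carbon atom on C1, and the members fall into two pairs. The trifluoromethyl and 3,5-difluorophenyl members carry fluorine: three atoms on the carbon attached to C1 in the one, two atoms on a six-membered carbon ring in the other. The propyl and methoxymethyl members carry none, and both attach through a methylene carbon; in the methoxymethyl member an oxygen atom stands on that carbon.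

How high is the barrier in each member? What else changes from member to member along with it? How do the two forming bonds stand at the transition state?

The energies come first. Here the level is ωB97M-V/def2-TZVP//B3LYP-D3(BJ)/def2-SVP in the gas phase, energies are told in electronic energy and a barrier is measured from the separated molecules, save where something else is named. In rising order of the barrier in electronic energy above the separated molecules at ωB97M-V/def2-TZVP//B3LYP-D3(BJ)/def2-SVP in the gas phase: the trifluoromethyl member, 8.5 kcal/mol; the methoxymethyl member, 11.0 kcal/mol, and the 3,5-difluorophenyl member, 11.5 kcal/mol, about the same; the propyl member, 13.1 kcal/mol. The span comes to a range of 4.6 kcal/mol between the lowest and the highest value of the barrier in electronic energy above the separated molecules at ωB97M-V/def2-TZVP//B3LYP-D3(BJ)/def2-SVP in the gas phase in the series.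

The next quantity is the energy of the whole step, from the two starting molecules to the ring. In rising order of the reaction energy in electronic energy between the separate, relaxed molecules of the two sides at ωB97M-V/def2-TZVP//B3LYP-D3(BJ)/def2-SVP in the gas phase: the trifluoromethyl member, -64.3 kcal/mol; the 3,5-difluorophenyl member, -62.5 kcal/mol; the methoxymethyl member, -59.6 kcal/mol, and the propyl member, -59.0 kcal/mol, about the same. Does the reaction energy go along with the barrier here?

Among the four members, in every pair that differs in both, the lower barrier in electronic energy above the separated molecules at ωB97M-V/def2-TZVP//B3LYP-D3(BJ)/def2-SVP in the gas phase goes with the lower reaction energy between the separate, relaxed molecules of the two sides; in one further pair the barrier differs though the reaction energy does not.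

The geometry of the transition state comes next. How long is C5-N8 in each member? In rising order of the length of C5-N8 at the transition state: the propyl member, 2.03 Å, and the methoxymethyl member, 2.04 Å, and the 3,5-difluorophenyl member, 2.05 Å, about the same; the trifluoromethyl member, 2.12 Å. And O7-C1, the bond that closes at the carbon bearing the group that varies? In rising order of the length of O7-C1 at the transition state: the trifluoromethyl member, 2.08 Å; the methoxymethyl member, 2.19 Å, and the 3,5-difluorophenyl member, 2.22 Å, and the propyl member, 2.22 Å, about the same.

For the bonding itself, bond orders are Wiberg bond orders in the IAO basis, at B3LYP-D3(BJ)/def2-SVP. On that measure, how far have the two new bonds come? The transition state is early in all four members. Returning to the trifluoromethyl and propyl members, on average the two forming bonds stand at 22% of their change in bond order at the transition state of the trifluoromethyl member, and on average the two forming bonds stand at 23% of their change in bond order at the transition state of the propyl member. For the other pair, on average the two forming bonds stand at 22% of their change in bond order at the transition state of the 3,5-difluorophenyl member, and on average the two forming bonds stand at 23% of their change in bond order at the transition state of the methoxymethyl member.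

Do the two bonds advance evenly? In rising order of the synchronicity at the transition state: the propyl member, 0.85, and the methoxymethyl member, 0.86, and the 3,5-difluorophenyl member, 0.89, about the same; the trifluoromethyl member, 1.00. At the transition state of the trifluoromethyl member, O7-C1 and C5-N8 are about equally far along.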